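`N#Cc1ccc([C:8]2=[CH:2][CH2:4][O:5][S@:3](=O)[CH2:1]2)cc1>>N#Cc1ccc([C:8]([CH:2]=[CH2:4])=[CH2:1])cc1.O=[S:3]=[O:5]`

`O=[S@@:3]1[CH2:1][CH:8]=[CH:2][CH2:4][O:5]1>>O=[S:3]=[O:5].[CH2:1]=[CH:8][CH:2]=[CH2:4]`

Each of the two reactions drawn here, read from left to right, is a retro-hetero-Diels-Alder loss of sulfur dioxide from a sultine to a diene.

In both reactions the ring is the same: six atoms, running C1, S3, O5, C4, C2, C8 and back to C1. Sulfur S3 sits between C1 and the ring oxygen O5, and it carries a second oxygen outside the ring, joined by a double bond. C1 and C4 are methylene carbons, and C8 and C2 share the one carbon-carbon double bond of the ring. Two bonds break in each reaction, C1-S3 and C4-O5, and these are the two links between the sulfur unit and the carbon chain. No bond joins atoms that were apart. The rest is a change of bond type along the existing skeleton: C1-C8 rises to a double bond, C2-C4 rises to a double bond, C8-C2 drops to a single bond, and O5-S3 rises to a double bond.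

The one thing that differs is the group on C8. In the hydrogen member C8 bears a hydrogen atom; in the 4-cyanophenyl member it bears a benzene ring with a cyano group at the para position. C8 is a reacting atom: neither bond that breaks touches it, but it stands next to C1, and its own bonds to C1 and C2 change type. Each reaction gives sulfur dioxide and a diene: plain butadiene from the hydrogen member, and the diene with the 4-cyanophenyl group on C8 from the 4-cyanophenyl member.

All barriers here are electronic energies from one level, B3LYP-D3(BJ)/def2-SVP; a barrier means, for both members, the height above the reactant at its lowest located minimum; at 1.0 kcal/mol or less a gap counts as too close to call; both media use one set of geometries, optimised in the gas phase.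

In the gas phase one finds a barrier of 19.0 kcal/mol for the 4-cyanophenyl member and of 21.5 kcal/mol for the hydrogen member; the 4-cyanophenyl member's is the lower by 2.5 kcal/mol.

The barriers in a conductor-like polarizable continuum model of acetonitrile are 19.2 kcal/mol for the 4-cyanophenyl member and 21.3 kcal/mol for the hydrogen member: the 4-cyanophenyl member has the lower barrier, by 2.1 kcal/mol.

With the change of medium the 4-cyanophenyl member's barrier moves by +0.2 kcal/mol and the hydrogen member's by -0.2 kcal/mol; the hydrogen member's barrier less the 4-cyanophenyl member's makes a gap of +2.5 kcal/mol before the change and of +2.1 kcal/mol after, a move of 0.4 kcal/mol.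

Over 240 counted pairs, made of 221 reactions of this class, a single barrier moves by a median of 0.5 kcal/mol, the gap of a pair by a median of 0.3 kcal/mol, signs left aside; eight of ten gaps stay within 0.7 kcal/mol; counted over the 117 pairs whose gap is called in the gas phase: the same order in the conductor-like model of acetonitrile in 109, the other order in none, too close to call in 8; this pair is among those counted.

Where a further pair of the class comes in, the gap in the gas phase carries over to the conductor-like model of acetonitrile as it is, within 0.7 kcal/mol in eight cases of ten; the barriers themselves move somewhat further: 0.5 kcal/mol in the median against 0.3 kcal/mol, less than twice as far; these numbers leave aside how near the continuum model comes to the truth.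

This pair's own move of the gap, 0.4 kcal/mol, lies within the 0.7 kcal/mol that covers eight cases of ten; and the order stands: the lower barrier is the 4-cyanophenyl member's in the gas phase and in the conductor-like model of acetonitrile.

How often such an estimate holds was counted on some computed cases of the class; for further cases it may hold less often.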